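`[CH2:3]=[CH:2][CH:6]=[CH2:5].C[N:1]=[O:9]>>C[N:1]1[CH2:3][CH:2]=[CH:6][CH2:5][O:9]1`

`CS/[CH:3]=[CH:2]/[CH:6]=[CH2:5].C[N:1]=[O:9]>>CS[C@H:3]1[CH:2]=[CH:6][CH2:5][O:9][N:1]1C`

The pair shown is made of two reactions of a single class: each time, from left to right as drawn, a hetero-Diels-Alder reaction of a diene with a heterodienophile.

The hydrogen member and the methylthio member have the same partner on the left-hand side, a methyl group on N1, with N1 double-bonded to O9. Beside it each has a four-carbon diene chain running C3, C2, C6, C5. On the right-hand side of each stands one molecule with a ring of six atoms: N1, C3, C2, C6, C5, O9. That ring has two bonds absent from the left-hand side, C3-N1 and C5-O9. C3-C2, C6-C5 and N1-O9 each drops to a single bond, and C2-C6 rises to a double bond. The one change of group is on C3: the hydrogen member has a hydrogen there, and the methylthio member has the methylthio group, attached through sulfur. On both sides of the reaction this group stands directly on C3, an atom whose bonds change: at the end of the diene chain on the left, and on the ring carbon bonded to N1 on the right.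

The reaction energies compared are electronic ones, from the single level B3LYP-D3(BJ)/def2-SVP; a difference of 1.0 kcal/mol or less is too close to call; above that, the lower reaction energy is the more negative or less positive one; for both members the reaction energy is taken between the separate, relaxed molecules of the two sides, right-hand side less left-hand side; the structures of reactants and products were optimised once, in the gas phase, and both media use them.

In the gas phase, -36.1 kcal/mol is computed as the reaction energy of the hydrogen member, -36.2 kcal/mol as that of the methylthio member; the two differ by 0.1 kcal/mol: too close to call.

For the reaction energy in a conductor-like polarizable continuum model of acetonitrile the calculation returns -34.7 kcal/mol for the hydrogen member and -33.2 kcal/mol for the methylthio member; the two differ by 1.5 kcal/mol, with the hydrogen member the lower.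

The difference, the methylthio member's reaction energy less the hydrogen member's, is itself a reaction energy: that of a formal exchange, the methylthio member's reaction run forwards and the hydrogen member's run backwards.

The hydrogen member's reaction energy shifts by +1.4 kcal/mol between the gas phase and the conductor-like model of acetonitrile; the methylthio member's shifts by +3.0 kcal/mol: the difference goes from -0.1 kcal/mol to +1.5 kcal/mol, a change of 1.6 kcal/mol.

The count for this class covers 479 pairs built from 470 reactions: one reaction energy shifts by 2.1 kcal/mol and a pair's difference by 0.6 kcal/mol (median sizes); in eight pairs out of ten the difference changes by 1.3 kcal/mol at most; of 337 pairs with a lower member in the gas phase, that member is still the lower in the conductor-like model of acetonitrile in 318, the other one in 1, and the call is too close in 18; this pair is one of the pairs counted for the class.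

For a pair of the class that was not counted, take the difference as it stands in the gas phase and use that value in the conductor-like model of acetonitrile: eight pairs out of ten stay within 1.3 kcal/mol; the lower member stays the lower in 318 of 337 pairs that can be ranked; single reaction energies are shifted at least twice as much, 2.1 kcal/mol against 0.6 kcal/mol in the median; what is measured is the change of medium, not the error of the continuum model.

Carried over unchanged, this pair's difference would be off by 1.6 kcal/mol, outside the 1.3 kcal/mol allowed; no ranking can be given in the gas phase; in the conductor-like model of acetonitrile the hydrogen member is the lower.

How often such an estimate holds was counted on some computed cases of the class; for further cases it may hold less often.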